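The groups on the reacting atoms of `O[C:7]([C:2](=[O:8])[NH2:9])=[CH2:4]>>O[C:7](=[C:2]=[O:8])[CH2:4][NH2:9]` can be read straight off the drawing. C7 bears a hydroxy group and is doubly bonded to the methylene end C4. C2 is the carbonyl carbon of a primary amide: it carries O8 by a double bond and the amino nitrogen N9 by a single bond, and a single bond joins it to C7. The reactant is therefore an enol and an amide in one small molecule, neutral as drawn, with no formal charge on any atom. Its class: steps of two public data sets, computed anew, in which bonds between the same elements form, break and change their order in the same pattern.

Which bonds change, and between which atoms? The new bond N9-C4 forms and C2-N9 breaks, so the amino group leaves the carbonyl carbon and comes to stand on the methylene carbon at the other end of the chain. C7-C4 drops to a single bond, and C2-C7 rises to a double bond. C2-O8 is drawn double on both sides.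

What stays in place? The hydroxy group remains on C7, and the two hydrogens on N9 and the two on C4 remain on their atoms. No bond to hydrogen forms or breaks as drawn, and reactant and product are isomers.

What is new in the product? It is a ketene: C2 now bears two double bonds, to C7 and to O8, and no nitrogen. The amino group, new on C4, makes an aminomethyl group on C7, beside the hydroxy group.

What do the reacting atoms form at the saddle point? Four of the five labelled atoms make up a ring there: C2, C7, C4 and N9. O8 stands outside that ring.

On geometries from B3LYP-D3(BJ)/def2-SVP throughout: electronic energies in the gas phase, with barriers from the minimum at the reactant end of the path.

This step's barrier reads 76.6 kcal/mol at M06-2X/def2-TZVP and 75.8 kcal/mol at ωB97M-V/def2-TZVP, a move by -0.8 kcal/mol. Over 181 steps of the class, computed alike, that change has a median of -1.5 kcal/mol; its middle eight tenths run from -2.2 kcal/mol to -0.9 kcal/mol: this step lies over the upper end of that span. A next step of this class computed alike: its barrier at M06-2X/def2-TZVP plus the class's median, give or take 0.7 kcal/mol, is what to expect at ωB97M-V/def2-TZVP: it held in eight of ten or more of these steps. For this step too the sum came within the allowance: 75.1 kcal/mol, 0.7 kcal/mol from its barrier at ωB97M-V/def2-TZVP; the allowance is the longer of the span's two sides, so a step beyond the span's nearer end can still lie within the allowance; taken as it is, the barrier at M06-2X/def2-TZVP misses that at ωB97M-V/def2-TZVP by 0.8 kcal/mol; this step is one of the 181 steps counted.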